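Start at the reactant end of the path, where no bond has begun to change: `CC(C)(C)/[CH:8]=[CH:3]/[CH2:7][O:1][CH:2]=[CH2:9]>>CC(C)(C)[C@@H:8]([CH2:9][CH:2]=[O:1])[CH:3]=[CH2:7]`. As drawn, from left to right, this step is a Claisen-type [3,3]-sigmatropic rearrangement of an allyl vinyl or allyl aryl ether, sulfide or amine.

Left side, atom by atom. The reactant is an open-chain ether with O1 in the middle. On one side of O1 sits the vinyl unit: C2 is bonded to O1 and carries one hydrogen, and C9 is its terminal methylene, double-bonded to C2. On the other side sits the allyl unit: C7 is a methylene bonded to O1, C3 is bonded to C7 and carries one hydrogen, and C8 is double-bonded to C3 and carries one hydrogen plus the tert-butyl group. That double bond is drawn trans. There is no ring in the reactant as drawn.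

Right side. The ether linkage is gone. O1 is now a carbonyl oxygen on C2, the carbon of an aldehyde. C9 is still a methylene, now joining C2 to C8. C8 carries a hydrogen, the tert-butyl group, C9 and C3: four different groups, and the product is drawn with a defined configuration there, a stereocentre that the reactant lacks. C3 and C7 make up a terminal vinyl group on C8, with C7 as the methylene end.

Bookkeeping. C9-C8 forms and O1-C7 breaks. Those are the only two bonds made or lost outright. C2-O1 rises to a double bond, and C7-C3 rises to a double bond. C9-C2 drops to a single bond, and C3-C8 drops to a single bond. Count the double bonds: two on the left, two on the right, in new places. No hydrogen moves: C2, C3 and C8 carry one on both sides, C7 and C9 carry two on both sides.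

What sits on the reacting atoms: the tert-butyl group on C8 is the one substituent beyond hydrogen, and its quaternary carbon is bonded directly to C8. C9, C2, C3 and C7 carry only hydrogens, and O1 carries none. The forming bond therefore joins the unsubstituted methylene C9 to the tert-butyl-bearing C8. At the saddle point the six atoms C8, C3, C7, O1, C2 and C9 form a ring, a chair.

How far a bond has come means the share that it has made of its change in Wiberg bond order between the path's two ends; energies are electronic, at B3LYP-D3(BJ)/def2-SVP, in the gas phase, counted from the minimum at the reactant end of the path. The step has a barrier of 27.5 kcal/mol and a reaction energy of -14.4 kcal/mol. The saddle point has C9-C8 at 2.38 Å (bond order 0.32) and O1-C7 at 1.97 Å (bond order 0.39). The 2,117 steps of its class, computed alike, have a median of 44% for how far the two forming and breaking bonds have come at the saddle point, and eight of ten lie between 37% and 54%; here it is 45% on the mean: this step lies inside that span. Cut in two at their median reaction energy, -16.3 kcal/mol, these steps part so: the more downhill half has its saddle points at a median of 41%, the other half at 46%: in this class the bonds have come less far at the saddle points of the more downhill steps; this step is of the less downhill half. Beside two other classes computed alike, from the most downhill on, each with its median reaction energy and the median of how far the bonds have come at its saddle points: a diimide reduction of an alkene, 222 steps: -71.4 kcal/mol, 21%; this step's class, 2,117 steps: -16.3 kcal/mol, 44%; a loss of carbon dioxide from a 1,3,4-oxathiazol-2-one to a nitrile sulfide, 44 steps: +8.6 kcal/mol, 62%. Within 10 points of the median of this step's class: there lie eight of ten or more of its steps, and so much a next step of the class has to allow for; less far the more downhill that next step is.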